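`CC(=O)/[CH:3]=[N+:8](/C)[O-:2].CC(=O)O[CH:5]=[CH2:4]`

I start with the ring in which the bonds change. At the saddle point the reacting atoms form a ring of five atoms: O2, N8, C3, C4 and C5. Three of them come from `CC(=O)/[CH:3]=[N+:8](/C)[O-:2]`, where C3 is doubly bonded to N8 and N8 carries O2 with its negative formal charge. The other two come from `CC(=O)O[CH:5]=[CH2:4]`, where C4 is the methylene end and C5 bears the acetoxy group.

Now I join them. C3-C4 forms. O2-C5 forms. C3-N8 drops to a single bond. C4-C5 drops to a single bond as well. That gives me `CC(=O)O[C@@H:5]1[O:2][N:8](C)[C@H:3](C(C)=O)[CH2:4]1`, with the acetoxy group on C5 next to O2 and the acetyl group on C3 next to N8. The approach is exo, and the carbonyl of the acetyl group on C3 is s-trans to the reacting C3-N8 double bond.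

The saddle point and the minima on both sides were optimised at B3LYP-D3(BJ)/def2-SVP. Every other level is a single point on those geometries. How high is the barrier? How much does the answer depend on the level that I name?

I fix the convention now: energies are given in electronic energy at B3LYP-D3(BJ)/def2-SVP in the gas phase, unless something else is named, and a barrier is counted from the separated molecules.

I take the shifts in turn, starting with the other basis set under the same functional. Here going from B3LYP-D3(BJ)/def2-SVP to B3LYP-D3(BJ)/6-31G(d)//B3LYP-D3(BJ)/def2-SVP, in electronic energy in the gas phase, moves the barrier, counted from the separated molecules, by 0.1 kcal/mol, which counts as about the same.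

Next I change the functional and keep the basis set. Here going from B3LYP-D3(BJ)/def2-SVP to PBE0-D3(BJ)/def2-SVP//B3LYP-D3(BJ)/def2-SVP, in electronic energy in the gas phase, lowers the barrier, counted from the separated molecules, by 1.2 kcal/mol.

Then come the three levels of the third functional, one basis set after another. With the Pople double-zeta set, going from B3LYP-D3(BJ)/def2-SVP to M06-2X/6-31G(d)//B3LYP-D3(BJ)/def2-SVP, in electronic energy in the gas phase, raises the barrier, counted from the separated molecules, by 1.4 kcal/mol. With the Pople set that adds diffuse functions, going from B3LYP-D3(BJ)/def2-SVP to M06-2X/6-311+G(d,p)//B3LYP-D3(BJ)/def2-SVP, in electronic energy in the gas phase, raises the barrier, counted from the separated molecules, by 3.3 kcal/mol. With the triple-zeta set, going from B3LYP-D3(BJ)/def2-SVP to M06-2X/def2-TZVP//B3LYP-D3(BJ)/def2-SVP, in electronic energy in the gas phase, raises the barrier, counted from the separated molecules, by 5.8 kcal/mol.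

Now the barriers themselves. In the calculation, on the geometries optimised at B3LYP-D3(BJ)/def2-SVP, the saddle point's and those of the minima on both sides, the barrier in electronic energy above the separated molecules in the gas phase comes to 6.3 kcal/mol at B3LYP-D3(BJ)/def2-SVP, 6.4 kcal/mol at B3LYP-D3(BJ)/6-31G(d), 9.6 kcal/mol at M06-2X/6-311+G(d,p), 7.7 kcal/mol at M06-2X/6-31G(d), 12.0 kcal/mol at M06-2X/def2-TZVP and 5.1 kcal/mol at PBE0-D3(BJ)/def2-SVP.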